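A: Here is the step as drawn: `CC(C)(C)[C@:6]1(C)[CH:5]=[CH:2][O:1]1>>CC(C)(C)/[C:6](C)=[CH:5]/[CH:2]=[O:1]`. C6 carries a tert-butyl group and a methyl group, while C5 and C2 carry one hydrogen each.

B: And the ring?

A: The reactant is drawn with a four-membered ring. It holds O1, C2, C5 and C6, with the double bond between C2 and C5. On the right of the arrow there is no ring.

B: Which bonds change?

A: O1-C6 breaks. O1-C2 rises to a double bond, C5-C6 rises to a double bond, and C2-C5 drops to a single bond. As drawn, from left to right, this step is a four-electron ring opening of a 2H-oxete.

B: Where was the geometry found?

A: The saddle point and the minima on both sides were optimised at B3LYP-D3(BJ)/def2-SVP. Every other level is a single point on those geometries.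

B: Then two questions are open. How high is the barrier at each level, and by how much does each differ from the geometry's own level?

A: Barriers are counted from the reactant at its lowest located minimum; unless something else is named they are given in electronic energy, in the gas phase, at B3LYP-D3(BJ)/def2-SVP. The calculation arrives at a 23.9 kcal/mol barrier in electronic energy above the reactant at its lowest located minimum at B3LYP-D3(BJ)/def2-SVP in the gas phase.

B: Now the single points, name by name.

A: The list opens with a 24.3 kcal/mol barrier in electronic energy above the reactant at its lowest located minimum at B3LYP/def2-SVP//B3LYP-D3(BJ)/def2-SVP in the gas phase. Next comes a 28.2 kcal/mol barrier in electronic energy above the reactant at its lowest located minimum at PBE0-D3(BJ)/def2-SVP//B3LYP-D3(BJ)/def2-SVP in the gas phase. Then stands a 27.5 kcal/mol barrier in electronic energy above the reactant at its lowest located minimum at ωB97M-V/def2-TZVP//B3LYP-D3(BJ)/def2-SVP in the gas phase.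

B: And the pair that shares one name and differs in basis set?

A: One of the pair has a 31.9 kcal/mol barrier in electronic energy above the reactant at its lowest located minimum at M06-2X/6-31G(d)//B3LYP-D3(BJ)/def2-SVP in the gas phase. The other has a 30.0 kcal/mol barrier in electronic energy above the reactant at its lowest located minimum at M06-2X/6-311+G(d,p)//B3LYP-D3(BJ)/def2-SVP in the gas phase.

B: What about the two sides of the arrow?

A: The opening pair is a reaction energy in electronic energy between the separate, relaxed molecules of the two sides at B3LYP-D3(BJ)/def2-SVP in the gas phase that comes to -25.8 kcal/mol and a reaction energy in electronic energy between the separate, relaxed molecules of the two sides at B3LYP/def2-SVP//B3LYP-D3(BJ)/def2-SVP in the gas phase that comes to -26.3 kcal/mol. The next pair is a reaction energy in electronic energy between the separate, relaxed molecules of the two sides at PBE0-D3(BJ)/def2-SVP//B3LYP-D3(BJ)/def2-SVP in the gas phase that comes to -21.1 kcal/mol and a reaction energy in electronic energy between the separate, relaxed molecules of the two sides at ωB97M-V/def2-TZVP//B3LYP-D3(BJ)/def2-SVP in the gas phase that comes to -21.0 kcal/mol. The last pair is a reaction energy in electronic energy between the separate, relaxed molecules of the two sides at M06-2X/6-31G(d)//B3LYP-D3(BJ)/def2-SVP in the gas phase that comes to -20.6 kcal/mol and a reaction energy in electronic energy between the separate, relaxed molecules of the two sides at M06-2X/6-311+G(d,p)//B3LYP-D3(BJ)/def2-SVP in the gas phase that comes to -21.6 kcal/mol.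

B: Back to the barrier, then, and the shifts in the same order. What does the dispersion term do?

A: At B3LYP-D3(BJ)/def2-SVP, in electronic energy, the D3(BJ) dispersion term moves the barrier, counted from the reactant at its lowest located minimum, by 0.4 kcal/mol, which counts as about the same.

B: And the next level?

A: Set against B3LYP-D3(BJ)/def2-SVP, PBE0-D3(BJ)/def2-SVP//B3LYP-D3(BJ)/def2-SVP raises the barrier, counted from the reactant at its lowest located minimum, by 4.3 kcal/mol, both in electronic energy in the gas phase.

B: The one after that?

A: Set against B3LYP-D3(BJ)/def2-SVP, ωB97M-V/def2-TZVP//B3LYP-D3(BJ)/def2-SVP raises the barrier, counted from the reactant at its lowest located minimum, by 3.6 kcal/mol, both in electronic energy in the gas phase.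

B: That leaves the pair.

A: For the one, set against B3LYP-D3(BJ)/def2-SVP, M06-2X/6-31G(d)//B3LYP-D3(BJ)/def2-SVP raises the barrier, counted from the reactant at its lowest located minimum, by 7.9 kcal/mol, both in electronic energy in the gas phase. For the other, set against B3LYP-D3(BJ)/def2-SVP, M06-2X/6-311+G(d,p)//B3LYP-D3(BJ)/def2-SVP raises the barrier, counted from the reactant at its lowest located minimum, by 6.1 kcal/mol, both in electronic energy in the gas phase.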